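`C[N+:4]([C-:3](c1ccc(Cl)cc1)[CH:2]=[CH2:9])=[CH2:8]>>C[N:4]1[C:3](c2ccc(Cl)cc2)=[CH:2][CH2:9][CH2:8]1`

`C[N+:4]([C-:3](c1ccccc1F)[CH:2]=[CH2:9])=[CH2:8]>>C[N:4]1[C:3](c2ccccc2F)=[CH:2][CH2:9][CH2:8]1`

Read from left to right, both reactions drawn here are of one class: each is a 1,5-electrocyclisation of a C-vinyl azomethine ylide.

The single change between the two structures is the aryl ring on C3: the 4-chlorophenyl member carries chlorine para to the bond to C3, and the 2-fluorophenyl member carries fluorine ortho to that bond. The rest of the reactant is common to both members. N4 bears a methyl group and a formal positive charge and is double-bonded to the methylene carbon C8. C3, the other carbon neighbour of N4, bears the formal negative charge and is bonded to C2, the inner carbon of a vinyl group that ends in the methylene carbon C9. In each member C8-C9 forms between these two methylene ends and closes a ring, and no bond breaks as drawn. C3-C2 rises to a double bond. C2-C9 drops to a single bond, and N4-C8 drops to a single bond. The changed ring sits on C3, which is bonded to neither end of the new bond: N4 links it to C8, and C2 links it to C9. Each product is a neutral five-membered ring of N4, C3, C2, C9 and C8, with the methyl group on N4 and the member's aryl ring on C3.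

The energies in both media rest on the geometries optimised in the gas phase; all barriers here are electronic energies from one level, B3LYP-D3(BJ)/def2-SVP; two barriers that lie 1.0 kcal/mol or less apart count as too close to call; both members' barriers are counted from the reactant at its lowest located minimum. The 4-chlorophenyl member's barrier stands at 10.7 kcal/mol and the 2-fluorophenyl member's at 12.0 kcal/mol in the gas phase: the two lie 1.3 kcal/mol apart, and the 4-chlorophenyl member has the lower barrier. The 4-chlorophenyl member comes to a barrier of 10.7 kcal/mol in a conductor-like polarizable continuum model of toluene, the 2-fluorophenyl member to one of 11.9 kcal/mol; the 4-chlorophenyl member's is the lower by 1.2 kcal/mol. Between the gas phase and the conductor-like model of toluene the two barriers move by 0.0 kcal/mol (the 4-chlorophenyl member) and -0.1 kcal/mol (the 2-fluorophenyl member); taken as the 2-fluorophenyl member's barrier less the 4-chlorophenyl member's, the gap is +1.3 kcal/mol in the gas phase and +1.2 kcal/mol in the conductor-like model of toluene, a move of 0.1 kcal/mol. Over 123 counted pairs, made of 79 reactions of this class, by size, the median move is 0.1 kcal/mol for a barrier and 0.1 kcal/mol for a gap, and eight gaps of ten move by 0.5 kcal/mol or less; the order that is called in the gas phase, in 61 pairs, stands in the conductor-like model of toluene in 52, is turned round in none and is too close to call in 9; this pair is one of those counted. As for a further pair of this class, the estimate of the gap in the conductor-like model of toluene is the gap in the gas phase, to within 0.5 kcal/mol in eight cases of ten; the barriers themselves move no further in this class: 0.1 kcal/mol in the median against 0.1 kcal/mol; what is counted is how the change of medium carries through a pair, not the error of the continuum model. For this pair the gap's move is 0.1 kcal/mol: within the 0.5 kcal/mol of eight in ten; the order of the two holds, with the 4-chlorophenyl member the lower in the gas phase as in the conductor-like model of toluene.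

How often such an estimate holds was counted on some computed cases of the class; for further cases it may hold less often.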